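`FC(F)[C:4]#[N+:8][S-:6].CO[C@@H](C)[CH:3]=[O:1]`

What does this step make and lose, atom by atom, and where does it stand among the steps of its class?

A difluoromethyl group sits on C4, the nitrile carbon of the first molecule, whose chain runs on through N8, formally positive, to S6, formally negative, at its end. C3 is the aldehyde carbon of the second molecule: it bears one hydrogen, is double-bonded to O1, and has as its neighbour a stereocentre that carries a methoxy group, a methyl group and a hydrogen. The step, with its labels, is `FC(F)[C:4]#[N+:8][S-:6].CO[C@@H](C)[CH:3]=[O:1]>>CO[C@@H](C)[C@@H:3]1[S:6][N:8]=[C:4](C(F)F)[O:1]1`. The step drawn here, read from left to right, is a 1,3-dipolar cycloaddition of a nitrile sulfide to a carbonyl group.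

Two bonds form. C4-O1 joins the nitrile carbon to the carbonyl oxygen, and S6-C3 joins the terminal sulfur to the carbonyl carbon. No atom pair loses its bond as drawn: C4-N8, triple on the left, is double on the right, and O1-C3 drops to a single bond. The product has a five-membered ring of one oxygen, one sulfur, one nitrogen and two carbons. N8 and S6 carry no formal charge in it. C3 now bears O1, S6, one hydrogen and the side chain, and is drawn as a new stereocentre.

Both levels are run on one set of geometries, from B3LYP-D3(BJ)/def2-SVP; a reaction energy is the difference between the separate, relaxed molecules of the two sides; all energies are electronic energies in the gas phase. From B3LYP-D3(BJ)/def2-SVP to B3LYP-D3(BJ)/def2-TZVP this step's reaction energy goes from -41.3 kcal/mol to -37.9 kcal/mol: the reaction energy shifts by +3.4 kcal/mol. For this class (63 counted steps), the same change of level shifts the reaction energy by +2.9 kcal/mol in the median, by +2.2 kcal/mol to +3.5 kcal/mol in eight of ten; this step is among those counted and lies inside that span. On a further step of the class, the reaction energy at B3LYP-D3(BJ)/def2-TZVP is estimated as the one at B3LYP-D3(BJ)/def2-SVP plus 2.9 kcal/mol, give or take 0.7 kcal/mol, that span's farthest reach from its median; such a margin covers the move from one level to the other and says nothing of the error left at the second. This step by the rule: -41.3 kcal/mol plus 2.9 kcal/mol comes to -38.4 kcal/mol, against -37.9 kcal/mol at B3LYP-D3(BJ)/def2-TZVP; the difference, 0.5 kcal/mol, is inside the margin. B3LYP-D3(BJ)/def2-TZVP puts this step's reaction energy too high: on the same geometries ωB97M-V/def2-TZVP gives -49.1 kcal/mol.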